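Question: how high is the barrier when an alkene adds across the two carbons of a ring with four nitrogens, how long are the two new carbon-carbon bonds at the transition state, and where on the path does that transition state stand?

The forecaster thought of a cycloaddition in one concerted event, with the ring accepting electrons from the alkene. It reasoned that the ring should be strongly electron-poor and that this electron flow would drive the step.

Partner A is `C[c:3]1[n:8][n:10][cH:11][n:1][n:6]1`, which bears N1, C3, N6, N8, N10 and C11, and partner B is `[CH2:7]=[C:9](C)C(F)(F)F`, which bears C7 and C9. The ring of partner A carries a methyl group on C3 and a hydrogen on C11. C3 is joined to N6 and N8 in that ring, and C11 to N1 and N10. Partner B carries a methyl and a trifluoromethyl group on C9, and C7 is a methylene end. Two bonds form, C3-C9 and C11-C7. In the drawn product C9-C7 drops to a single bond. C3-N6, C3-N8, N1-C11 and N10-C11 each drop to a single bond as well. N6-N1 rises to a double bond, and N8-N10 rises to a double bond. These two nitrogen pairs then stand as bridges between C3 and C11.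

The forecaster reasoned that the trifluoromethyl group on C9 would pull density out of the double bond. It reasoned that this would weaken the donor ability the step needs, and that the methyl on C9 would only partly compensate. The forecaster argued that disrupting the ring would add to the cost. A barrier above that of a simple alkene was therefore expected.

For the bonds, the forecaster judged that C11-C7 would be the shorter one at the transition state. It reasoned that only a hydrogen on C11 and a methylene end at C7 would leave that bond free to close. It reasoned that C7 should be the more nucleophilic end of the alkene. C3-C9 was expected to be considerably longer, with C9 fully substituted and a methyl group on C3. The forecaster judged that the ring would be only partly disrupted at that point and that the shorter bond would still be well beyond its final length; it concluded that the transition state would be central.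

Turning to the calculation, the path runs in one stage. The frontier orbitals come next. Partner A has the HOMO of partner A at -6.5 eV at B3LYP-D3(BJ)/def2-SVP and the LUMO of partner A at -3.0 eV at B3LYP-D3(BJ)/def2-SVP. Partner B has the HOMO of partner B at -7.8 eV at B3LYP-D3(BJ)/def2-SVP and the LUMO of partner B at -0.6 eV at B3LYP-D3(BJ)/def2-SVP. Across the pair, the gap from the HOMO of partner A to the LUMO of partner B at B3LYP-D3(BJ)/def2-SVP, 5.9 eV, is larger than the gap from the HOMO of partner B to the LUMO of partner A at B3LYP-D3(BJ)/def2-SVP, 4.8 eV.

The height of the climb is the next question. What follows is electronic energy at ωB97X-D/def2-TZVP on geometries from B3LYP-D3(BJ)/def2-SVP in the gas phase wherever nothing else is named, with each barrier counted from the complex of the two partners. Keeping the structures of the saddle point and of the minima on both sides as B3LYP-D3(BJ)/def2-SVP gave them, the barrier in electronic energy above the complex of the two partners in the gas phase is 21.5 kcal/mol at B3LYP-D3(BJ)/def2-SVP, 22.2 kcal/mol at M06-2X/6-311+G(d,p), 20.7 kcal/mol at M06-2X/6-31G(d), 24.4 kcal/mol at ωB97M-V/def2-TZVP and 26.4 kcal/mol at ωB97X-D/def2-TZVP. The blind forecast of 28.0 kcal/mol for the barrier in electronic energy above the complex of the two partners at ωB97X-D/def2-TZVP//B3LYP-D3(BJ)/def2-SVP in the gas phase lies 1.6 kcal/mol over the calculated value and counts as a hit. For the step as a whole, the calculation arrives at a reaction energy of -12.7 kcal/mol in electronic energy between the minima at the two ends of the path at ωB97X-D/def2-TZVP//B3LYP-D3(BJ)/def2-SVP in the gas phase.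

What the saddle point costs each partner is a separate question. The electronic distortion energy of partner A at B3LYP-D3(BJ)/def2-SVP in the gas phase, 20.2 kcal/mol, is larger than that of partner B, 14.5 kcal/mol. Set against that distortion stands an electronic interaction energy of -21.1 kcal/mol between the two distorted partners at the transition state at B3LYP-D3(BJ)/def2-SVP in the gas phase.

Now the geometry of the saddle point. The optimised structure has C3-C9 at 2.35 Å at the transition state. The forecast of 2.50 Å for C3-C9 is 0.15 Å longer than the calculated value and counts as a hit. The other new bond appears as C11-C7 at 2.01 Å. The forecast of 2.16 Å for C11-C7 is 0.15 Å longer than the calculated value and counts as a hit. In the product the same two bonds stand as C3-C9 at 1.59 Å at the product end of the path and C11-C7 at 1.54 Å.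

Last comes the electronic structure of the saddle point. Charges are IAO charges and bond orders are Wiberg bond orders in the IAO basis, at B3LYP-D3(BJ)/def2-SVP. The two new bonds appear as C3-C9 with a bond order of 0.29 at the transition state and C11-C7 with a bond order of 0.44. The alkene bond appears as C9-C7 with a bond order of 1.45, and the nitrogen pairs appear as N6-N1 with a bond order of 1.60 and N8-N10 with a bond order of 1.61. Around C3 the ring has C3-N6 with a bond order of 1.24 and C3-N8 with a bond order of 1.23. Around C11 it has N1-C11 with a bond order of 1.21 and N10-C11 with a bond order of 1.21. Counted as progress, C3-C9 has covered 32% of the way to its product bond order, and C11-C7 has covered 46% of the way to its product bond order. On average the two forming bonds stand at 39% of their change in bond order, with a synchronicity of 0.82 at the transition state. The blind forecast that the transition state would be central does not hold: the transition state is early.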